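Nothing is taken on trust here, so start at the reactant end of the path, with what is drawn and nothing else: `Fc1cc(F)cc([C:8]#[N+:3][S-:7])c1.C[C:6]#[C:4]Br>>C[c:6]1[s:7][n:3][c:8](-c2cc(F)cc(F)c2)[c:4]1Br`. The step drawn here, read from left to right, is a 1,3-dipolar cycloaddition of a nitrile sulfide to an alkyne.

Take the left side atom by atom. In the first reactant, C8 carries a benzene ring with two fluorine atoms and is triply bonded to N3. N3 bears a formal plus charge and is bonded to S7, which bears a formal minus charge. In the second reactant, C6 and C4 are joined by a triple bond; C6 carries a methyl group and C4 carries a bromine atom.

Now the right side. The product holds a five-membered ring of sulfur, nitrogen and three carbon atoms, with the fluorinated benzene ring, the bromine atom and the methyl group as its substituents. Read around that ring, the atoms run C6, S7, N3, C8, C4 and back to C6. Comparing the two sides, two bonds form, C8-C4 and S7-C6, and none breaks. C8-N3 and C4-C6 are triple bonds on the left and ring bonds on the right.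

The drawing says only which atoms end up joined; it gives no lengths and no energies. Those have to come from the calculation. For all that comes, energies are given in electronic energy at B3LYP-D3(BJ)/def2-SVP in the gas phase, unless something else is named, and a barrier is counted from the complex of the two partners. One more convention: the bond orders are of Wiberg's kind, in the IAO basis.

Where do C8 and C4, and S7 and C6, stand at the first point worth inspecting? 3% into the stretch of the path in which the bonds change, the electronic energy at B3LYP-D3(BJ)/def2-SVP in the gas phase stands at 13.3 kcal/mol above the complex of the two partners; C8-C4 is 2.66 Å long (bond order 0.06), S7-C6 is 2.89 Å long (0.08).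

Where, along the making of C8-C4 and S7-C6, does the transition state lie? The transition state comes at 22% of the stretch of the path in which the bonds change.

Early or late, judged on C8-C4 and S7-C6? Judged by how far the bond changes have come, the transition state is early.

How high is the transition state that joins C8 to C4 and S7 to C6? The calculation finds a barrier in electronic energy above the complex of the two partners at B3LYP-D3(BJ)/def2-SVP in the gas phase that comes to 16.9 kcal/mol. Beside it stands a barrier in electronic energy above the complex of the two partners at ωB97M-V/def2-TZVP//B3LYP-D3(BJ)/def2-SVP in the gas phase that comes to 18.5 kcal/mol.

What has become of C8-C4 and S7-C6 once the transition state lies behind them? 51% into the stretch of the path in which the bonds change, the electronic energy at B3LYP-D3(BJ)/def2-SVP in the gas phase stands at 0.9 kcal/mol below the complex of the two partners; C8-C4 is 1.88 Å long (bond order 0.72), S7-C6 is 2.48 Å long (0.61).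

Note that the point at 51% of that stretch is not the path's end: its energy stands 74.0 kcal/mol above the minimum at the product end of the path. The step as a whole carries a reaction energy in electronic energy between the minima at the two ends of the path at B3LYP-D3(BJ)/def2-SVP in the gas phase that comes to -74.9 kcal/mol. This step's reaction energy is better taken from ωB97M-V/def2-TZVP, which on the same geometries gives -84.6 kcal/mol.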